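The starting material is `C[C@:9](O)([C:1]#[N:7])[CH2:6][NH2:2]`, and everything that matters hangs on one carbon. C9 carries a methyl group, a hydroxyl group, the cyano group made of C1 and N7, and the methylene C6, which in turn bears the amino nitrogen N2 with the hydrogen H2. The products are the three-membered ring `C[C@@:9]1(O)[CH:1]=[N:7]1` and the small imine `[CH2:6]=[NH:2]`. To get there, C9-C6 breaks and N2-H2 breaks, while C1-H2 forms and C9-N7 forms. C6-N2 rises to a double bond, and the triple bond of the cyano group ends as the double bond of the new ring. The reacting atoms form a ring of six atoms at the transition state.

What would one say from the drawing alone? The forecaster reasoned that the hydrogen would have to cross from N2 to C1 while the carbon skeleton splits and a small unsaturated ring closes, so it expected a very costly climb. It reasoned that the hydroxyl and methyl groups on C9 would support positive character there once C9-C6 stretches, and that the lone pair on N2 would push the methylene fragment out as an imine. The cleavage of the skeleton was therefore expected to start the sequence. The forecaster thought that N7 would swing to C9 only afterwards, and that the hydrogen shift to C1 would be tied to that ring closure. It pictured a saddle point lying toward the product side, and it expected two phases joined through that one saddle: cleavage, then hydrogen migration with ring closure.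

Now to the computed path, with two conventions stated beforehand: by bond order is meant the Wiberg bond order in the IAO basis, and energies are given in electronic energy at B3LYP-D3(BJ)/def2-SVP in the gas phase, unless something else is named, and a barrier is counted from the minimum at the reactant end of the path.

The place to look at the start is the hydrogen between its two partners, with an eye on the carbon skeleton. In the calculation, 25% into the stretch of the path in which the bonds change, the electronic energy at B3LYP-D3(BJ)/def2-SVP in the gas phase stands at 82.8 kcal/mol above the minimum at the reactant end of the path; C1-H2 is 1.32 Å long (bond order 0.49), C9-N7 is 2.33 Å long (0.18), N2-H2 is 1.43 Å long (0.42), C9-C6 is 1.97 Å long (0.61).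

Where is the top of the hill? The transition state comes at 37% of the stretch of the path in which the bonds change. The climb comes out as a barrier in electronic energy above the minimum at the reactant end of the path at B3LYP-D3(BJ)/def2-SVP in the gas phase that comes to 87.1 kcal/mol. A single-point check on the same geometries yields a barrier in electronic energy above the minimum at the reactant end of the path at ωB97M-V/def2-TZVP//B3LYP-D3(BJ)/def2-SVP in the gas phase that comes to 98.8 kcal/mol. On the height, the blind forecast of 70.0 kcal/mol for the barrier in electronic energy above the minimum at the reactant end of the path at B3LYP-D3(BJ)/def2-SVP in the gas phase came out 17.1 kcal/mol too low.

How do the hydrogen's two bonds relate? Along the path N2-H2 and C1-H2 change together. The closing of the small ring is the other thing to place, and here along the path C9-N7 lags behind C1-H2; likewise along the path C9-N7 lags behind C9-C6. The hydrogen shift thus runs ahead of the ring closure, against the forecaster's guess that the two would go together. Regarding skeleton cleavage against hydrogen arrival, the blind forecast that C9-C6 would change before C1-H2 along the path has the early bond orders leaning against it: they put C1-H2 ahead, though C9-C6 later catches up, and the lead is not wide enough on every measure for a firm call. The forecast that the path would run in two stages does not hold: along the path the bonds change in one stage. For the location of the saddle point, the forecast that the transition state would be late holds: judged by how far the bond changes have come, the transition state is late.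

Beyond the summit the atoms to watch are N7 and C9, where the three-membered ring has yet to close, and the departing imine fragment: 74% into the stretch of the path in which the bonds change, the electronic energy at B3LYP-D3(BJ)/def2-SVP in the gas phase stands at 77.4 kcal/mol above the minimum at the reactant end of the path; C1-H2 is 1.11 Å long (bond order 0.86), C9-N7 is 1.96 Å long (0.61), N2-H2 is 2.02 Å long (0.04), C9-C6 is 2.51 Å long (0.08).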